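On seeing `[O:2]=[CH:9]OC1CC1` and `[OH:2][C-:9]=[O+]C1CC1` side by side, the forecaster pictured a hydrogen sliding from one atom to its direct neighbour. The drawn structures say as much. H9 sits on the formyl carbon C9 in the reactant and on the oxygen O2 in the product. C9-H9 breaks, O2-H9 forms, and the three reacting atoms make up a ring of three at the transition state. The cyclopropyl ring hangs on the other oxygen and takes no part in the list of changing bonds.

How hard should such a shift be? The forecaster reasoned that a hydrogen crossing the edge of the carbon-oxygen bond would find poor overlap in flight. It therefore expected a very high barrier. The forecaster held that the second oxygen on C9 would steady the carbon left behind, and that this should take something off the climb. The cyclopropyl group was thought to be too remote to alter the outcome.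

Where on the path should the saddle point lie? The forecaster judged the product to lie high above the ester. From that it expected a late transition state. The hydrogen should then have moved a good way off C9, and it should already stand close to O2.

What does the geometry look like? The reactant end of the path has a C9-H9 distance of 1.11 Å at the reactant end of the path, and the far end has an O2-H9 distance of 0.97 Å at the product end of the path. Between them, the calculation gives 1.22 Å for O2-H9 and 1.25 Å for C9-H9 at the transition state. The saddle point carries a single imaginary frequency of 1928i cm-1, and the path runs in one stage.

How far have the bonds changed there? A convention comes in at this point: the charges are IAO charges and the bond orders are of Wiberg's kind, in the IAO basis, at B3LYP-D3(BJ)/def2-SVP. The calculation gives a C9-H9 bond order of 0.53 at the transition state and an O2-H9 bond order of 0.32. The neighbouring carbon-oxygen link shows an O2-C9 bond order of 1.61. As a summary of the two bonds to hydrogen, the two forming and breaking bonds have made 38% of their change in bond order on average.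

What happens to the charges? The hydrogen starts with a charge of 0.11 e on H9 at the reactant end of the path and carries a charge of 0.35 e on H9 at the transition state. The carbon starts with a charge of 0.40 e on C9 at the reactant end of the path and carries a charge of 0.17 e on C9 at the transition state.

How high is the climb? For the energies, the level is ωB97M-V/def2-TZVP//B3LYP-D3(BJ)/def2-SVP in the gas phase and the energies are given in electronic energy, unless something else is named; a barrier is counted from the minimum at the reactant end of the path. The calculation gives a barrier of 78.5 kcal/mol in electronic energy above the minimum at the reactant end of the path at ωB97M-V/def2-TZVP//B3LYP-D3(BJ)/def2-SVP in the gas phase. The other end of the path is reached with a reaction energy of 42.4 kcal/mol in electronic energy between the minima at the two ends of the path at ωB97M-V/def2-TZVP//B3LYP-D3(BJ)/def2-SVP in the gas phase.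

Now the guesses, one at a time. On the height of the climb: the blind forecast of 72.0 kcal/mol for the barrier in electronic energy above the minimum at the reactant end of the path at ωB97M-V/def2-TZVP//B3LYP-D3(BJ)/def2-SVP in the gas phase came out 6.5 kcal/mol too low. On the forming bond: the blind forecast of 1.24 Å for O2-H9 at the transition state came out 0.02 Å too long, which counts as a hit. On the breaking bond: the forecast of 1.38 Å for C9-H9 came out 0.13 Å too long, which counts as a hit. On the place of the saddle point along the path: the blind forecast that the transition state would be late does not hold: this is an early transition state.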